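One ring, two ways out. On the E-alkene path the starting structure is `C[C@H:2]1[CH:7]=[C:1](c2cccc(Cl)c2)[CH2:5][S:9]1(=O)=O`, on the Z-alkene path it is `C[C@@H:2]1[CH:7]=[C:1](c2cccc(Cl)c2)[CH2:5][S:9]1(=O)=O`, and the two drawings differ only in the sense of the stereocentre at C2. They are mirror images, and either enantiomer can take either path. The ring has five atoms: S9, C2, C7, C1 and C5. S9 carries two oxygens, C2 carries a methyl group, C1 carries the chlorophenyl group, and C5 is a methylene carbon. The ring double bond joins C7 to C1.

Which bonds must change? The two paths share one list. C2-S9 breaks and C5-S9 breaks, and S9 leaves with its two oxygens as sulfur dioxide, `O=S=O`. C2-C7 rises to a double bond, C1-C5 rises to a double bond, and C7-C1 drops to a single bond. The four ring carbons stay bonded in a chain, and that chain is a diene with a double bond at each end. The E-alkene path is written `C[C@H:2]1[CH:7]=[C:1](c2cccc(Cl)c2)[CH2:5][S:9]1(=O)=O>>C/[CH:2]=[CH:7]/[C:1](c1cccc(Cl)c1)=[CH2:5].O=[S:9]=O`, and the Z-alkene path is written `C[C@@H:2]1[CH:7]=[C:1](c2cccc(Cl)c2)[CH2:5][S:9]1(=O)=O>>C/[CH:2]=[CH:7]\[C:1](c1cccc(Cl)c1)=[CH2:5].O=[S:9]=O`.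

What, then, tells the paths apart? Only the arrangement around the new double bond between C2 and C7. In `[CH2:5]=[C:1](/[CH:7]=[CH:2]/C)c1cccc(Cl)c1` the methyl group on C2 and the atom C1 on C7 stand on opposite sides of that bond. In `C=C(/C=C\C)c1cccc(Cl)c1` they stand on the same side. The bonds are the same on both paths, and the paths go by different names.

Three questions stay open. How high is the barrier on each path? How far have the breaking bonds come at the transition state? And how do the two reaction energies compare?

The barriers come first. What follows is electronic energy at ωB97M-V/def2-TZVP on geometries from B3LYP-D3(BJ)/def2-SVP in the gas phase wherever nothing else is named, with each barrier counted from the reactant at its lowest located minimum. Placed side by side, from the Z-alkene path to the E-alkene path the barrier in electronic energy above the reactant at its lowest located minimum at ωB97M-V/def2-TZVP//B3LYP-D3(BJ)/def2-SVP in the gas phase goes down by 5.7 kcal/mol, from 38.1 kcal/mol to 32.4 kcal/mol. The E-alkene path is favoured over the Z-alkene path, of the paths computed.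

How do the two transition states compare in their bond changes? Bond orders are Wiberg bond orders in the IAO basis, at B3LYP-D3(BJ)/def2-SVP. Set next to each other, the two paths are about the same in the mean share of their change in bond order that the two breaking bonds have made, the share of its change in bond order that C2-S9 has made, the share of its change in bond order that C5-S9 has made and the synchronicity, all at the transition state.

Where on each path does the saddle point lie? In the calculation, the transition state is central in both paths.

S9 holds on to two different carbons in the ring: one with a methyl group, the other a methylene carbon. Which of the two links has given way further on the E-alkene path? The optimised structure answers plainly: at the E-alkene transition state, C5-S9 is less advanced than C2-S9.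

What of the far end of the two paths? Each ends in sulfur dioxide and a diene, and the two dienes differ only in the arrangement at the new double bond between C2 and C7. For the two sides of each reaction, the reaction energy in electronic energy between the separate, relaxed molecules of the two sides at ωB97M-V/def2-TZVP//B3LYP-D3(BJ)/def2-SVP in the gas phase on the Z-alkene path, 20.3 kcal/mol, is higher than that on the E-alkene path, 17.9 kcal/mol.

A second pair of barriers stands beside the first: the barrier in electronic energy above the reactant at its lowest located minimum at B3LYP-D3(BJ)/def2-SVP in the gas phase on the E-alkene path, 19.7 kcal/mol, is lower than that on the Z-alkene path, 23.7 kcal/mol.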